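The groups at the reacting atoms can be read from the reaction as drawn: `C[Si](C)(C)[c:3]1c(=O)o[cH:6][cH:7][cH:8]1.Br[C:4]#[CH:2]>>C[Si](C)(C)[C@@:3]12C(=O)O[C@@H:6]([CH:7]=[CH:8]1)[CH:2]=[C:4]2Br`. The step drawn here, read from left to right, is a Diels-Alder reaction of a 2-pyrone with an alkyne.

The pyrone is a six-membered ring of five carbons and one oxygen, a cyclic ester. Four of the ring carbons are labelled C3, C6, C7 and C8; the fifth, unlabelled, is the carbonyl carbon, and it stands between C3 and the ring oxygen. C3 carries the trimethylsilyl group and is bonded to the carbonyl carbon on one side and to C8 on the other. C6 carries a hydrogen and is bonded to the ring oxygen and to C7. C7 and C8 each carry one hydrogen. The two ends of the four-carbon stretch C3, C8, C7, C6 differ: one end bears silicon and adjoins the carbonyl carbon, the other bears hydrogen and adjoins the ring oxygen.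

The alkyne is bromoacetylene: C4 carries the bromine, C2 carries the hydrogen, and the two are joined by a triple bond.

Two bonds form between the molecules. C3-C4 joins the silylated carbon to the bromine-bearing alkyne carbon, and C6-C2 joins the carbon beside the ring oxygen to the hydrogen-bearing alkyne carbon. With the pyrone drawn in localised bonds, C3-C8 and C7-C6 are double bonds and C8-C7 is a single bond. In the same step C3-C8 drops to a single bond, C7-C6 drops to a single bond and C8-C7 rises to a double bond. C4-C2 is a triple bond in the alkyne and a double bond in the product. New in the product is an all-carbon six-membered ring through C3, C4, C2, C6, C7 and C8, spanned by the link of carbonyl carbon and ring oxygen.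

In this class two molecules meet at the saddle point; level, geometries and harmonic frequencies: B3LYP-D3(BJ)/def2-SVP, gas phase; both barriers count from the separated molecules. Vibrations keep half a quantum each even at absolute zero: the zero-point energy; its change on the way to the saddle point goes into the barrier. 20.3 kcal/mol in electronic energy, 20.7 kcal/mol with zero-point energy: a correction of +0.4 kcal/mol. 157 reactions of the class are counted: their median correction is +0.7 kcal/mol, and four of five run from +0.5 kcal/mol to +1.0 kcal/mol. A margin of 0.3 kcal/mol around the electronic barrier plus 0.7 kcal/mol took in at least four in five of these reactions: keep it for a further reaction. For this reaction the sum is 21.0 kcal/mol, the computed barrier 20.7 kcal/mol: a gap of 0.3 kcal/mol, inside the margin.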